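`[CH3:1][OH:8].FC(F)(F)[C:6](C1OCCO1)=[O:4]>>[CH2:1]=[O:8].FC(F)(F)[C@H:6](C1OCCO1)[OH:4]`

`[CH3:1][OH:8].CC(C)C[C:6](C(F)(F)F)=[O:4]>>[CH2:1]=[O:8].CC(C)C[C@@H:6](C(F)(F)F)[OH:4]`

As drawn, from left to right, either reaction is an uncatalysed transfer of two hydrogens from an alcohol to a carbonyl group.

Same in both: the alcohol is methanol, with C1 bonded to O8, H1 on C1 and H8 on O8. The partner in each is a ketone with carbonyl carbon C6 and carbonyl oxygen O4, and C6 carries a trifluoromethyl group in both. The bond changes are shared as well: H1-C6 forms, H8-O4 forms, H1-C1 breaks and O8-H8 breaks. C1-O8 rises to a double bond, and C6-O4 drops to a single bond.

The one changed group is the second substituent on C6, so it sits directly on an atom that gains a bond. In the 1,3-dioxolan-2-yl member, C6 is bonded to the ring carbon between the two ring oxygens. That ring has five atoms, three carbons and two oxygens. In the isobutyl member, C6 is bonded to the methylene end of a branched chain of four carbons.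

Products: C1 and O8 leave as formaldehyde. The ketone becomes a secondary alcohol, with the former H1 on C6 and the former H8 on O4, and C6 now has four different substituents.

Electronic energy and the level B3LYP-D3(BJ)/def2-SVP apply to every barrier here; each structure is the one optimised in the gas phase, with the solvent model added by a single-point calculation; at 1.0 kcal/mol or less a gap counts as too close to call; a barrier means, for both members, the height above the separated molecules.

In the gas phase the calculation gives 13.8 kcal/mol for the 1,3-dioxolan-2-yl member and 19.9 kcal/mol for the isobutyl member; between the two lies a gap of 6.1 kcal/mol, the 1,3-dioxolan-2-yl member being the lower.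

For the 1,3-dioxolan-2-yl member the barrier in a conductor-like polarizable continuum model of toluene is 15.1 kcal/mol, for the isobutyl member it is 21.2 kcal/mol, a gap of 6.1 kcal/mol with the 1,3-dioxolan-2-yl member as the lower.

Between the gas phase and the conductor-like model of toluene the two barriers move by +1.3 kcal/mol (the 1,3-dioxolan-2-yl member) and +1.3 kcal/mol (the isobutyl member): taken as the isobutyl member's barrier less the 1,3-dioxolan-2-yl member's, the gap is +6.1 kcal/mol before the change and after, the same to the tenth.

Among 250 counted pairs that 226 reactions of the class form, a single barrier moves by a median of 1.4 kcal/mol, the gap of a pair by a median of 0.2 kcal/mol, signs left aside; eight of ten gaps stay within 0.5 kcal/mol; where the gap is called in the gas phase, in 136 pairs, the order holds in the conductor-like model of toluene in 121, turns in none and is too close to call in 15; the count takes in this pair too.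

When a further pair of the class is taken up, the estimate of the gap in the conductor-like model of toluene is the gap in the gas phase, to within 0.5 kcal/mol in eight cases of ten; a single barrier is another matter: its median move, 1.4 kcal/mol, is at least twice the gap's, 0.2 kcal/mol; these numbers leave aside how near the continuum model comes to the truth.

This pair's gap moves by 0.0 kcal/mol, within the allowance of 0.5 kcal/mol; and the order stands: the lower barrier is the 1,3-dioxolan-2-yl member's in the gas phase and in the conductor-like model of toluene.

How often such an estimate holds was counted on some computed cases of the class; for further cases it may hold less often.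

On the same geometries the more reliable ωB97M-V/def2-TZVP gives gas-phase barriers of 23.6 kcal/mol for the 1,3-dioxolan-2-yl member and 29.7 kcal/mol for the isobutyl member.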